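Here is the reaction as drawn, `C[C:9](C(=O)C[CH2:6]N)=[O:4]>>C[C:9]1([OH:4])C(=O)C[CH:6]1N`, and you can read off at once what sits at the reacting atoms: C9 carries a methyl group and the carbonyl oxygen O4 and stands right beside a second carbonyl group, while C6 carries an amino group. The class of this step gathers steps that start from one molecule, drawn from two public data sets and recomputed at one level, in each of which, as here, a carbon-carbon bond forms, a hydrogen-oxygen bond forms, a carbon-hydrogen bond breaks and a carbon-oxygen double bond becomes a single bond. The sorting looks at the changing bonds and at which of them share an atom, at nothing beyond in the molecule; the members hold up to 10 non-hydrogen atoms.

What is the molecule on the left? You have an open chain of five carbon atoms: a methyl group, the carbonyl carbon C9, a second carbonyl carbon, a methylene group, and C6, which bears the amino group and two hydrogens, H6 among them. What happens to H6? C6-H6 breaks and O4-H6 forms in the same step. And the carbon skeleton? C6-C9 forms, and C9-O4 drops to a single bond. At the saddle point, C6, C9, O4 and H6 form a ring of four atoms. What is new in the product? A ring of four carbon atoms has closed, made up of C6, C9, the second carbonyl carbon and the methylene carbon. C9 now bears a hydroxyl group, built from O4 and the former H6, beside its methyl group, and C6 bears the amino group and one hydrogen.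

The two barriers are taken from the minimum at the reactant end of the path; one level serves throughout, B3LYP-D3(BJ)/def2-SVP in the gas phase, for geometries and harmonic frequencies too; in this class one molecule passes through the saddle point. The energy that vibrations keep at absolute zero, the zero-point energy, differs between starting point and saddle point: that difference is added to the electronic barrier. For this step the calculation gives 89.7 kcal/mol in electronic energy and 85.6 kcal/mol with zero-point energy: its correction is -4.1 kcal/mol. Over 96 counted steps of the class: a median correction of -3.5 kcal/mol, -4.5 kcal/mol to -2.6 kcal/mol for four in five; this step's correction lies inside that range. With only the electronic barrier of a further step in hand: take off 3.5 kcal/mol, keep 1.0 kcal/mol as margin; at least four of five counted steps lay inside. Checked on this step itself: 86.2 kcal/mol from the rule, 85.6 kcal/mol from the calculation, a distance of 0.6 kcal/mol, inside the margin.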